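The groups next to the metal come first: `[Rh+2:4]<-1<-2<-3<-4([O:2]C(C)=[O:5])(<-[cH]5[cH-]1[cH]2[cH]3[cH]45)<-[n:3]1c(-c2[cH:1][nH]nn2)nc(Nc2c3c(cccc3)[nH]n2)c2c1C(C)(OC2)C>>[Rh+2:4]1<-2<-3<-4<-5(<-[n:3]6c(nc(c7COC(c76)(C)C)Nc6c7c(cccc7)[nH]n6)-c6[c:1]1[nH]nn6)(<-[cH]1[cH-]5[cH]4[cH]2[cH]13)<-[O:2]=C(C)[OH:5]`. At the start Rh4 holds cyclopentadienyl and acetate, and N3 of the pyrimidine ring sits on the metal as well. An arrow in the drawing shows a ligand atom that lends electrons to the metal, and neighbouring carbons with arrows are held side-on as one unit. The acetate is held through O2, and its O5 stays free. The triazole ring on the pyrimidine carries C1-H1 beside the metal, while the pyrimidine is fused to a five-membered ring with a ring oxygen and methyl groups, and an amino link on its far side leads to an indazole. The step is a metalation of an aromatic carbon by rhodium, with the proton passed to a bound carboxylate. In the drawing Rh4-C1 and H1-O5 form while C1-H1 breaks. The whole carries one positive charge overall, and the counterion was left out. The neural network potential OrbMol v2 supplied both energies and geometries.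

A forecaster saw a note on the starting form, the drawing and the kind of step, and no number. The forecaster took the metal for a cationic rhodium centre whose small, unsubstituted ring left it more electrophilic and less crowded than a permethylated analogue. It reasoned that N3 directed the metal and put C1 in reach for a five-membered metallacycle, while the free O5 of the acetate acted as an internal base through a six-membered arrangement. It judged C1-H1 fairly acidic in the electron-poor, nitrogen-rich triazole, and it pictured an early-to-middle saddle point with substantial proton transfer and only partial stretching of that bond. The main cost, in its view, lay in rotating the acetate and the heteroaryl ring into a tight geometry and losing any stabilising contact of the starting minimum, though the unsaturated metal helped, and this pointed to a modest barrier. For the end of the step it weighed a strong rhodium-aryl bond and acetic acid kept through O2, probably with a hydrogen bond from O5-H1, against the lost rhodium-oxygen bond to the anionic acetate and some chelate strain, and it settled on a step slightly downhill. At the saddle point it pictured the bond from the metal to C1 as nearly formed and C1-H1 as clearly stretched.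

Only this step of the cycle was computed. The barrier is counted from the form with one free carboxylate arm, not from the chelate. OrbMol v2 was fitted to ωB97M-V/def2-TZVPD, and a small network taught at that level on like steps corrected the electronic energies. The electronic energies contain no zero-point energy, while a hydrogen moves in this step. Values are gas-phase electronic energy, counted from the starting minimum. The step has a barrier of 11.2 kcal/mol. One starting conformer stands behind the barrier. The step ends 6.0 kcal/mol below its start. The guess of 13.0 kcal/mol for the barrier lay 1.8 kcal/mol too high, and the forecast of -2.0 kcal/mol for the end minus the start was 4.0 kcal/mol too high.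

After the step, Rh4, N3, the pyrimidine carbon bearing the triazole, the triazole carbon beside it and C1 make up a five-membered ring, and acetic acid stays on the metal through O2. The new bond to carbon comes first. Rh4-C1 is 2.69 Å before the step, 2.24 Å at the saddle point and 2.01 Å after the step. The guess for Rh4-C1 in the transition state, 2.17 Å, proved 0.07 Å too short. The moving hydrogen comes next. C1-H1 is 1.07 Å before the step and 1.32 Å at the transition state. On C1-H1 in the transition state the forecaster offered 1.33 Å, which is 0.01 Å too long. At the saddle point H1-O5 is 1.28 Å, after the step 0.98 Å, and at the transition state the angle C1-H1-O5 comes to 179°. The remaining contacts at the metal complete the picture. Rh4-O2 is 2.03 Å before the step, 2.07 Å at the transition state and 2.13 Å after the step. Before the step Rh4-N3 is 2.11 Å, at the transition state 2.13 Å, after the step 2.16 Å, and the angle O2-Rh4-C1 is 95° in the transition structure.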